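The forecaster thought at once of a cycloaddition in which a three-atom unit adds across a double bond and closes a ring. The structures are `[O-:3][N+:8]#[C:6]Br` and `[CH2:5]=[CH:9]SC`, and the product is `CS[C@@H:9]1[CH2:5][O:3][N:8]=[C:6]1Br`, a ring of five atoms that carries the bromine on C6 and the methylthio group on C9. As drawn, C6-C9 forms and O3-C5 forms, the triple bond C6-N8 drops to a double bond, and the double bond C9-C5 drops to a single bond. To fix the names: partner A is `[O-:3][N+:8]#[C:6]Br`, which bears O3, C6 and N8, and partner B is `[CH2:5]=[CH:9]SC`, which bears C5 and C9.

The forecaster reasoned that the methylthio group should push electron density toward C5 and make it the nucleophilic end of the alkene. It reasoned that C6 would be the electrophilic end of the other molecule and that O3 would be the nucleophilic end. The forecaster judged the pairing asked about here to be the mismatched one, since it would join C9 to C6 and C5 to O3. That mismatch was expected to add to the cost of the climb, so the forecaster expected a barrier somewhat above that of an ordinary addition of this kind. The forecaster thought the bromine would keep the three-atom unit reactive.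

On geometry, the forecaster argued that poor polar matching should leave the two new bonds only slightly unequal at the saddle point. It reasoned that the carbon-carbon contact would be the tighter of the two, since the forecaster thought such bonds generally run ahead of the carbon-oxygen bond. The forecaster pictured both distances as still beyond ordinary bond lengths but with the ring already organised, so it guessed a central transition state.

Now to the optimised saddle point, where the reacting atoms form a ring of five atoms and the structure has a single imaginary frequency of 406i cm-1. The carbon-carbon contact comes out as a C6-C9 distance of 2.24 Å at the transition state, against a C6-C9 distance of 1.51 Å at the product end of the path. On that length, the blind forecast of 2.20 Å for C6-C9 at the transition state came out 0.04 Å too short, which counts as a hit. For the carbon-oxygen contact the calculation finds an O3-C5 distance of 2.33 Å, to be set beside an O3-C5 distance of 1.44 Å at the product end of the path. The blind forecast of 2.30 Å for O3-C5 at the transition state came out 0.03 Å too short, which counts as a hit.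

The cost of getting there is the next question, and the convention comes with it: what follows is electronic energy at ωB97M-V/def2-TZVP on geometries from B3LYP-D3(BJ)/def2-SVP in the gas phase wherever nothing else is named, with each barrier counted from the separated molecules. A useful way to look at the climb is to split it between bending the two molecules and what they get back from each other. Bending the partners takes 17.7 kcal/mol of electronic energy to distort partner A into its transition-state shape at B3LYP-D3(BJ)/def2-SVP in the gas phase and 4.5 kcal/mol of electronic energy to distort partner B into its transition-state shape at B3LYP-D3(BJ)/def2-SVP in the gas phase. The return is an electronic interaction energy of -14.2 kcal/mol between the two distorted partners at the transition state at B3LYP-D3(BJ)/def2-SVP in the gas phase. At the level used for the geometry itself the result is a barrier in electronic energy above the separated molecules at B3LYP-D3(BJ)/def2-SVP in the gas phase that comes to 8.0 kcal/mol. The ring closure as a whole has a -55.5 kcal/mol reaction energy in electronic energy between the separate, relaxed molecules of the two sides at ωB97M-V/def2-TZVP//B3LYP-D3(BJ)/def2-SVP in the gas phase. With the energies refined, the computed saddle point has a barrier in electronic energy above the separated molecules at ωB97M-V/def2-TZVP//B3LYP-D3(BJ)/def2-SVP in the gas phase that comes to 13.2 kcal/mol. As to this figure, the blind forecast of 13.0 kcal/mol for the barrier in electronic energy above the separated molecules at ωB97M-V/def2-TZVP//B3LYP-D3(BJ)/def2-SVP in the gas phase came out 0.2 kcal/mol too low, which counts as a hit.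

What remains is how far along the bonds are when the system sits at the top. A word on the terms: by bond order is meant the Wiberg bond order in the IAO basis, by charge the IAO charge, at B3LYP-D3(BJ)/def2-SVP. The two new contacts show a C6-C9 bond order of 0.27 at the transition state and an O3-C5 bond order of 0.23. Within the old framework there is a C6-N8 bond order of 2.06, along with a C9-C5 bond order of 1.63 and an O3-N8 bond order of 1.40. Expressed as progress, on average the two forming bonds stand at 26% of their change in bond order. Where the saddle point sits on the path: the blind forecast that the transition state would be central does not hold: this is an early transition state.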